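Drawn with its labels, the step is `COC(=O)[C:3]1=[CH:1][C@H:10]2[O:6][C:8](=O)[C@@H:11]1[C:2](C)=[CH:7]2>>COC(=O)[c:3]1[cH:1][cH:10][cH:7][c:2](C)[cH:11]1.O=[C:8]=[O:6]`. On the left, the ester group sits on C3 and the methyl group on C2, and both of these carbons are bonded to the bridgehead C11. C3 is double-bonded to C1 and C2 to C7, while C1 and C7 both join the other bridgehead, C10. The carbon ring of the reactant has six members. A bridge of O6 and the carbonyl carbon C8 spans that ring, with C8 on C11 and O6 on C10. The two bonds that break, C11-C8 and C10-O6, are the ones that tie this bridge to the ring. On the right, C3 and C2 remain in a benzene ring with C11 between them, and O6 and C8 leave in carbon dioxide. The step drawn here, read from left to right, is a retro-Diels-Alder loss of carbon dioxide from the bicyclic adduct of a 2-pyrone and an alkyne.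

The forecaster reasoned that the new benzene ring and carbon dioxide with its two strong carbon-oxygen double bonds would make the reaction release energy. It expected the growing benzene ring and the partly formed carbon dioxide to stabilise the transition state. The forecaster argued, mistakenly, that the carbonyl carbon C8 would need little reorganisation on its way to carbon dioxide, when in fact C8 must go from trigonal to linear. The ester and methyl groups should change the ease of the step only slightly.

How high, then, is the barrier? What follows is electronic energy at ωB97M-V/def2-TZVP on geometries from B3LYP-D3(BJ)/def2-SVP in the gas phase wherever nothing else is named, with each barrier counted from the reactant at its lowest located minimum. The climb to the saddle point comes out as a 19.6 kcal/mol barrier in electronic energy above the reactant at its lowest located minimum at ωB97M-V/def2-TZVP//B3LYP-D3(BJ)/def2-SVP in the gas phase. The blind forecast of 23.0 kcal/mol for the barrier in electronic energy above the reactant at its lowest located minimum at ωB97M-V/def2-TZVP//B3LYP-D3(BJ)/def2-SVP in the gas phase lies 3.4 kcal/mol over the calculated value.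

The path itself begins at a minimum of its own, a second place from which to count. The calculation gives a 19.3 kcal/mol barrier in electronic energy above the minimum at the reactant end of the path at ωB97M-V/def2-TZVP//B3LYP-D3(BJ)/def2-SVP in the gas phase.

On the geometries optimised at B3LYP-D3(BJ)/def2-SVP, the saddle point's and those of the minima on both sides, the barrier in electronic energy above the reactant at its lowest located minimum in the gas phase comes to 14.7 kcal/mol at B3LYP-D3(BJ)/def2-SVP, 14.0 kcal/mol at B3LYP-D3(BJ)/6-31G(d), 17.2 kcal/mol at PBE0-D3(BJ)/def2-TZVP, 19.9 kcal/mol at ωB97X-D/def2-SVP and 19.6 kcal/mol at ωB97M-V/def2-TZVP. Three comparisons relate these values to the level of the geometries. With the functional kept and the basis set changed, in electronic energy in the gas phase, the change from B3LYP-D3(BJ)/def2-SVP to B3LYP-D3(BJ)/6-31G(d)//B3LYP-D3(BJ)/def2-SVP moves the barrier, counted from the reactant at its lowest located minimum, by 0.7 kcal/mol, which counts as about the same. Where functional and basis set both change, in electronic energy in the gas phase, the change from B3LYP-D3(BJ)/def2-SVP to PBE0-D3(BJ)/def2-TZVP//B3LYP-D3(BJ)/def2-SVP raises the barrier, counted from the reactant at its lowest located minimum, by 2.5 kcal/mol. Where the functional alone changes, in electronic energy in the gas phase, the change from B3LYP-D3(BJ)/def2-SVP to ωB97X-D/def2-SVP//B3LYP-D3(BJ)/def2-SVP raises the barrier, counted from the reactant at its lowest located minimum, by 5.2 kcal/mol.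

Continuum solvent completes the comparison, with two models for each of two solvents. For acetonitrile, going from the gas phase to a conductor-like polarizable continuum model of acetonitrile at B3LYP-D3(BJ)/def2-SVP, in electronic energy, lowers the barrier, counted from the reactant at its lowest located minimum, by 1.2 kcal/mol, and going from the gas phase to the SMD (solvation model based on density) continuum model of acetonitrile at B3LYP-D3(BJ)/def2-SVP, in electronic energy, moves the barrier, counted from the reactant at its lowest located minimum, by 1.0 kcal/mol, which counts as about the same. For toluene, going from the gas phase to a conductor-like polarizable continuum model of toluene at B3LYP-D3(BJ)/def2-SVP, in electronic energy, moves the barrier, counted from the reactant at its lowest located minimum, by 0.6 kcal/mol, which counts as about the same, and going from the gas phase to the SMD (solvation model based on density) continuum model of toluene at B3LYP-D3(BJ)/def2-SVP, in electronic energy, moves the barrier, counted from the reactant at its lowest located minimum, by 0.5 kcal/mol, which counts as about the same.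

Where does the step lead? The path ends with a -46.2 kcal/mol reaction energy in electronic energy between the minima at the two ends of the path at ωB97M-V/def2-TZVP//B3LYP-D3(BJ)/def2-SVP in the gas phase. The same path also carries a -51.4 kcal/mol reaction energy in electronic energy between the minima at the two ends of the path at B3LYP-D3(BJ)/def2-SVP in the gas phase. The separate molecules show a -42.7 kcal/mol reaction energy in electronic energy between the separate, relaxed molecules of the two sides at ωB97M-V/def2-TZVP//B3LYP-D3(BJ)/def2-SVP in the gas phase. The blind forecast of -50.0 kcal/mol for the reaction energy in electronic energy between the separate, relaxed molecules of the two sides at ωB97M-V/def2-TZVP//B3LYP-D3(BJ)/def2-SVP in the gas phase lies 7.3 kcal/mol under the calculated value.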